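The bonds to be made and broken stand between the labelled atoms of `C[C:2]1(C)[S:7][CH:5]=[CH:9][CH:4]=[C:6]1c1ccc(C#N)cc1>>C[C:2](C)=[C:6](c1ccc(C#N)cc1)/[CH:4]=[CH:9]\[CH:5]=[S:7]`. As drawn, from left to right, this step is a six-electron ring opening of a 2H-thiopyran, in which the bond from sulfur to the saturated ring carbon breaks, to an open-chain thiocarbonyl compound with a cis middle double bond. The reactant `C[C:2]1(C)[S:7][CH:5]=[CH:9][CH:4]=[C:6]1c1ccc(C#N)cc1` is a six-membered ring of five carbons and one sulfur, in which S7 is bonded to C2 and C5, C5 is double-bonded to C9, C9 is singly bonded to C4, C4 is double-bonded to C6, and C6 is singly bonded back to C2. C5, C9 and C4 each carry one hydrogen. C2 carries two methyl groups, which gives it four neighbours in the ring compound: the two methyl carbons, C6 and S7. C6 carries a phenyl ring with a cyano group in the para position. The product `C[C:2](C)=[C:6](/[CH:4]=[CH:9]\[CH:5]=[S:7])c1ccc(C#N)cc1` is an open chain. Both molecules are neutral and contain the same atoms, so they are isomers. S7-C2 breaks, and the ring is gone. S7-C5 rises to a double bond, which makes S7 a terminal atom with C5 as its one neighbour. C2-C6 rises to a double bond, and C2 now has three neighbours. C4-C9 rises to a double bond. C6-C4 drops to a single bond, and C9-C5 drops to a single bond. Both levels are run on one set of geometries, from B3LYP-D3(BJ)/def2-SVP; a reaction energy is the difference between the reactant and the product, each at its lowest located minimum; electronic energies in the gas phase are used throughout. For this step the calculation gives a reaction energy of 18.0 kcal/mol at M06-2X/def2-TZVP and of 19.4 kcal/mol at ωB97M-V/def2-TZVP: the reaction energy shifts by +1.4 kcal/mol. For this class (290 counted steps), shifts run from +0.8 kcal/mol to +1.7 kcal/mol in eight cases of ten, with a median of +1.4 kcal/mol; this step is among those counted and lies inside that span. For a further step of this class, the estimate of the reaction energy at ωB97M-V/def2-TZVP is the value at M06-2X/def2-TZVP plus 1.4 kcal/mol, give or take 0.6 kcal/mol (how far the span above reaches from its median); what the margin covers is the shift's spread among the counted steps, not the error of either level. On this step 18.0 kcal/mol plus 1.4 kcal/mol gives 19.4 kcal/mol, which is the value computed at ωB97M-V/def2-TZVP to the tenth.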